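I look at the drawing: `o1[cH:7][cH:3][cH:4][cH:5]1.O=[N+]([O-])[CH:6]=[CH2:8]>>O=[N+]([O-])[C@@H:6]1[C@@H:5]2O[C@@H:7]([CH:3]=[CH:4]2)[CH2:8]1`. On the left I see a five-membered ring with one oxygen, `[cH:4]1[cH:3][cH:7]o[cH:5]1`. C5 and C7 each sit next to that oxygen, and C3 and C4 lie between them. The other molecule, `[CH2:8]=[CH:6][N+](=O)[O-]`, carries a nitro group on C6, and C8 is a methylene end. On the right, C5-C6 and C7-C8 are new bonds, so two bonds form. C3-C4 rises to a double bond. C8-C6, C3-C7 and C4-C5 drop to single bonds. The ring oxygen now bridges C5 and C7.

As drawn, from left to right, this step is a Diels-Alder reaction.

What should the climb cost? The forecaster reasoned that the nitro group would pull down the empty orbital of its molecule, which should ease the attack. The forecaster argued that the five-membered ring would have to give up its own stabilisation and that this would cost energy. It concluded that the reaction should be exothermic and that the same loss should temper it.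

Now I fix my terms: the level is ωB97M-V/def2-TZVP//B3LYP-D3(BJ)/def2-SVP in the gas phase, the energies are given in electronic energy and a barrier is counted from the separated molecules, unless something else is named. The saddle point is exo, and its reacting atoms form a ring of six atoms. For the climb to it, the calculation has a 17.2 kcal/mol barrier in electronic energy above the separated molecules at ωB97M-V/def2-TZVP//B3LYP-D3(BJ)/def2-SVP in the gas phase. On that climb, the blind forecast of 14.0 kcal/mol for the barrier in electronic energy above the separated molecules at ωB97M-V/def2-TZVP//B3LYP-D3(BJ)/def2-SVP in the gas phase came out 3.2 kcal/mol too low.

I move the zero next. The two partners also form a complex, and that minimum is a starting point of its own. From it I read a 21.7 kcal/mol barrier in electronic energy above the complex of the two partners at ωB97M-V/def2-TZVP//B3LYP-D3(BJ)/def2-SVP in the gas phase. Counted from the complex of the two partners the barrier in electronic energy at B3LYP-D3(BJ)/def2-SVP in the gas phase is 6.0 kcal/mol higher than counted from the separated molecules. One caution: in a basis of this size each partner borrows the other's basis functions once the two are close, which lowers the complex and the transition state by a few kcal/mol against the separated molecules (basis-set superposition).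

Now I keep the geometries and change the method. The barrier in electronic energy above the separated molecules in the gas phase, always with the saddle point and the minima on both sides as optimised at B3LYP-D3(BJ)/def2-SVP, comes to 13.6 kcal/mol at B3LYP-D3(BJ)/def2-SVP, 19.3 kcal/mol at B3LYP/6-31G(d), 14.3 kcal/mol at M06-2X/6-311+G(d,p), 12.7 kcal/mol at M06-2X/6-31G(d) and 17.2 kcal/mol at ωB97M-V/def2-TZVP. I set each one against the level of the geometry in turn. The first comparison is plain: set against B3LYP-D3(BJ)/def2-SVP, B3LYP/6-31G(d)//B3LYP-D3(BJ)/def2-SVP raises the barrier, counted from the separated molecules, by 5.7 kcal/mol; both barriers are in electronic energy in the gas phase. Then I take the next one: set against B3LYP-D3(BJ)/def2-SVP, M06-2X/6-311+G(d,p)//B3LYP-D3(BJ)/def2-SVP moves the barrier, counted from the separated molecules, by 0.7 kcal/mol: the two values count as about the same; both barriers are in electronic energy in the gas phase. One more remains: set against B3LYP-D3(BJ)/def2-SVP, M06-2X/6-31G(d)//B3LYP-D3(BJ)/def2-SVP moves the barrier, counted from the separated molecules, by 0.9 kcal/mol: the two values count as about the same; both barriers are in electronic energy in the gas phase.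

Last I put a continuum around the molecules. I take one medium with two models. Here, going from the gas phase to a conductor-like polarizable continuum model of acetonitrile at B3LYP-D3(BJ)/def2-SVP, in electronic energy, lowers the barrier, counted from the separated molecules, by 1.9 kcal/mol. Likewise, going from the gas phase to the SMD (solvation model based on density) continuum model of acetonitrile at B3LYP-D3(BJ)/def2-SVP, in electronic energy, lowers the barrier, counted from the separated molecules, by 2.4 kcal/mol. Then I take the other medium. In this case, going from the gas phase to a conductor-like polarizable continuum model of toluene at B3LYP-D3(BJ)/def2-SVP, in electronic energy, moves the barrier, counted from the separated molecules, by 0.9 kcal/mol: the two values count as about the same. With its second model, going from the gas phase to the SMD (solvation model based on density) continuum model of toluene at B3LYP-D3(BJ)/def2-SVP, in electronic energy, lowers the barrier, counted from the separated molecules, by 1.2 kcal/mol.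

Where does the step lead? The path closes with a reaction energy of -11.5 kcal/mol in electronic energy between the minima at the two ends of the path at ωB97M-V/def2-TZVP//B3LYP-D3(BJ)/def2-SVP in the gas phase. The geometry's own method has a reaction energy of -5.8 kcal/mol in electronic energy between the minima at the two ends of the path at B3LYP-D3(BJ)/def2-SVP in the gas phase. The calculation adds a reaction energy of -16.0 kcal/mol in electronic energy between the separate, relaxed molecules of the two sides at ωB97M-V/def2-TZVP//B3LYP-D3(BJ)/def2-SVP in the gas phase. The blind forecast of -15.0 kcal/mol for the reaction energy in electronic energy between the separate, relaxed molecules of the two sides at ωB97M-V/def2-TZVP//B3LYP-D3(BJ)/def2-SVP in the gas phase came out 1.0 kcal/mol too high, which counts as a hit.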